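Exam question: follow the step `CCC[CH2:9][OH:7].COCC[CH:3]=[O:1]>>CCC[CH:9]=[O:7].COCC[CH2:3][OH:1]` along its path, from the reactant end to the product end, and state the height of its barrier.

Two bonds have to be made, H9-C3 and H7-O1, and two have to be broken, H9-C9 and O7-H7. As drawn, from left to right, this step is an uncatalysed transfer of two hydrogens from an alcohol to a carbonyl group. The alcohol is `CCC[CH2:9][OH:7]`: C9 carries H9 as well as O7, and O7 carries H7. The carbonyl partner is `COCC[CH:3]=[O:1]`: C3 is double-bonded to O1, and the chain on C3 ends in a methoxy group. So H9 moves between two carbon atoms, from C9 to C3, and H7 moves between two oxygen atoms, from O7 to O1. C9 and O7 are the atoms of the alcohol that lose hydrogen; C3 and O1 are the atoms of the carbonyl group that gain it. As drawn, C9-O7 rises to a double bond, giving `CCC[CH:9]=[O:7]`, and C3-O1 drops to a single bond, giving `COCC[CH2:3][OH:1]`. The propyl chain on C9 and the methoxy chain on C3 keep all their bonds as drawn. The reaction as drawn has two molecules on each side, and no third species takes part. That leaves the path itself to follow, with its energies and its bond orders.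

For what comes, energies are given in electronic energy at B3LYP-D3(BJ)/def2-SVP in the gas phase and a barrier is counted from the complex of the two partners, unless something else is named. Along the way, by bond order is meant the Wiberg bond order in the IAO basis, by charge the IAO charge. The atoms to watch are H9, between C9 and C3, and H7, between O7 and O1. In the calculation, the point at 4% of the stretch of the path in which the bonds change has an electronic energy at B3LYP-D3(BJ)/def2-SVP in the gas phase of 12.1 kcal/mol above the complex of the two partners, with 1.86 Å for H9-C3 (bond order 0.06), 1.65 Å for H7-O1 (0.10), 1.11 Å for H9-C9 (0.87), 0.98 Å for O7-H7 (0.77).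

Where does the transition state lie? The transition state comes at 49% of the stretch of the path in which the bonds change. What do the four bonds look like there? The point at 49% of the stretch of the path in which the bonds change has an electronic energy at B3LYP-D3(BJ)/def2-SVP in the gas phase of 28.9 kcal/mol above the complex of the two partners, with 1.33 Å for H9-C3 (bond order 0.47), 1.21 Å for H7-O1 (0.42), 1.34 Å for H9-C9 (0.45), 1.17 Å for O7-H7 (0.46). How high is the barrier? The calculation gives a 28.9 kcal/mol barrier in electronic energy above the complex of the two partners at B3LYP-D3(BJ)/def2-SVP in the gas phase. Beside it stands a 33.3 kcal/mol barrier in electronic energy above the complex of the two partners at ωB97M-V/def2-TZVP//B3LYP-D3(BJ)/def2-SVP in the gas phase. Is the transition state early, central or late? Early or late is judged here by the bond orders: on average the four forming and breaking bonds have come 49% of their way at the transition state (early under 40%, late over 60%), which makes it central; the place on the way, in per cent of the stretch, is a second measure. Along the path the bonds change in one stage.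

Now the atoms to watch are C3 and O1, the carbonyl atoms of `COCC[CH:3]=[O:1]`. Along the path, the point at 99% of the stretch of the path in which the bonds change has an electronic energy at B3LYP-D3(BJ)/def2-SVP in the gas phase of 9.9 kcal/mol above the complex of the two partners, with 1.10 Å for H9-C3 (bond order 0.88), 0.98 Å for H7-O1 (0.77), 1.87 Å for H9-C9 (0.06), 1.65 Å for O7-H7 (0.10). The point at 99% of that stretch is not the path's end: its energy stands 10.7 kcal/mol above the minimum at the product end of the path. The step as a whole has a reaction energy of -0.8 kcal/mol in electronic energy between the minima at the two ends of the path at B3LYP-D3(BJ)/def2-SVP in the gas phase.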